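How high is the barrier in this reaction, and how long are the changing bonds at the saddle point?

Let us take that patiently, beginning with a forecaster who worked blind. The forecaster saw the structures, the bonds that change and what was asked, and it saw no number from the calculation. With labels on the reacting atoms, the reaction is `C1CCN(C1)Cc1cc(c2cccnc2[c:3]1[O-:5])Cn1nnc2ccccc21.C[CH2:9][Br:1]>>c12[c:3](c(CN3CCCC3)cc(c2cccn1)Cn1c2c(cccc2)nn1)[O:5][CH2:9]C.[Br-:1]`. The step is a halide displacement at carbon by an aryloxide.

Read the structures first. In the substrate the negative charge stands on O5, which is bonded to C3 of a fused ring system holding a ring nitrogen. One ring carbon next to C3 bears a methylene group linked to a pyrrolidine nitrogen, and a benzotriazole hangs from another methylene group on the same ring. In the bromoethane, C9 is the methylene carbon and bears Br1. One bond forms and one breaks as drawn: O5-C9 forms, C9-Br1 breaks.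

The forecaster pictured O5 attacking C9 from the side opposite Br1. The forecaster reasoned that the charge on O5 would spread into the ring system and that this would weaken the oxygen as a nucleophile. It argued that weak contacts from the neighbouring aminomethyl group would be partly lost at the transition state. It thought that the methyl group on C9 would add a further penalty. The forecaster concluded that these effects would put the barrier above that of a simple alkoxide. It reasoned that a delocalized and weaker oxygen nucleophile would give a somewhat later transition state than a hard alkoxide. It expected the carbon-bromine bond to be clearly stretched and the forming carbon-oxygen bond to stay well above its final length.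

Now to the calculation. The origin of geometries and energies is OrbMol v2 (a neural network potential). Gas-phase electronic energy is meant, counted from the partners' complex, unless said otherwise.

How high is the climb? The calculation finds a barrier of 18.3 kcal/mol. The blind forecast of 17.0 kcal/mol for the barrier ended up 1.3 kcal/mol too low. The barrier rests on a single initial conformer.

Next comes the geometry at the top. The computed structure has O5-C9-Br1 at 163° at the saddle. GFN2-xTB supplied charges and Wiberg bond orders. In these terms the two reacting bonds appear as O5-C9 with a bond order of 0.36 at the saddle point and C9-Br1 with a bond order of 0.46. The bond from the oxygen to its ring carbon appears as O5-C3 with a bond order of 1.37.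

What about the distances? The bond to bromine appears as C9-Br1 measuring 1.98 Å at the reactant end of the path and as C9-Br1 measuring 2.53 Å at the saddle point. The guess of 2.36 Å for C9-Br1 proved 0.17 Å too short. For the new bond, the computed structures have O5-C9 at 1.47 Å at the path's product end and O5-C9 measuring 1.99 Å at the saddle. The guess of 2.00 Å for O5-C9 lay 0.01 Å too long. The potential mimics ωB97M-V with def2-TZVPD.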